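A: At the reactant end of the path stands a cation, and the reaction as drawn is `[OH+]=C([CH:7]=[CH2:9])/[C:5](C(F)(F)F)=[CH:1]/F>>OC1=[C:5](C(F)(F)F)[C@@H:1](F)[CH2:9][CH+:7]1`. The step drawn here, read from left to right, is a Nazarov cyclisation.

B: Take the left side first. What is attached to what?

A: One carbon carries the oxygen, and that oxygen holds a hydrogen and the positive formal charge. This carbon has two carbon neighbours, C7 and C5. C7 is double-bonded to C9, a methylene end. C5 bears the trifluoromethyl group and is double-bonded to C1, and C1 bears the fluorine and one hydrogen.

B: And the right side?

A: The drawing has a five-membered ring. Going round it, we meet the carbon with the oxygen, C5, C1, C9 and C7. The oxygen now belongs to a neutral hydroxyl group, the positive formal charge stands on C7, and a double bond joins C5 to the carbon with the oxygen. C1 keeps its fluorine and has become a stereocentre.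

B: Which bonds change, then?

A: C9-C1 forms, and this new bond closes the ring. C9-C7 drops to a single bond, and C5-C1 drops to a single bond. I will watch C9-C1, its length and its bond order. By bond order is meant the Wiberg bond order in the IAO basis.

B: Where does the transition state lie?

A: In the calculation, the transition state lies at 62% of the stretch of the path in which the bonds change.

B: How far has the bond change come at the transition state?

A: Judged by how far the bond change has come at the transition state, 48% (under 40% early, over 60% late), the transition state is central; the per cent of the stretch says where it lies on the way, which is another measure.

B: At what place on the path does C9-C1 reach half of its change?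

A: Computed along the path, C9-C1 reaches half of its change at 64% of the stretch of the path in which the bonds change. The path has a single stage. Now for energies: what follows is electronic energy at B3LYP-D3(BJ)/def2-SVP in the gas phase wherever nothing else is named, with each barrier counted from the minimum at the reactant end of the path.

B: What do C9-C1 and the energy look like at the transition state?

A: Look at C9-C1 there: 62% into the stretch of the path in which the bonds change, the electronic energy at B3LYP-D3(BJ)/def2-SVP in the gas phase stands at 18.9 kcal/mol above the minimum at the reactant end of the path; C9-C1 is 2.01 Å long (bond order 0.46).

B: What is the barrier to forming C9-C1?

A: The climb comes out as an 18.9 kcal/mol barrier in electronic energy above the minimum at the reactant end of the path at B3LYP-D3(BJ)/def2-SVP in the gas phase. Beside it stands a 17.7 kcal/mol barrier in electronic energy above the minimum at the reactant end of the path at ωB97M-V/def2-TZVP//B3LYP-D3(BJ)/def2-SVP in the gas phase.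

B: And at the close of the stretch, how long is C9-C1?

A: Look again at C9-C1: 100% into the stretch of the path in which the bonds change, the electronic energy at B3LYP-D3(BJ)/def2-SVP in the gas phase stands at 9.5 kcal/mol above the minimum at the reactant end of the path; C9-C1 is 1.58 Å long (bond order 0.90). The point at 100% of that stretch is not the path's end: its energy stands 2.2 kcal/mol above the minimum at the product end of the path. The calculation gives a reaction energy in electronic energy between the minima at the two ends of the path at B3LYP-D3(BJ)/def2-SVP in the gas phase that comes to 7.3 kcal/mol.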